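The forecaster had before it the drawn reaction `C[CH2:5][C:8](=O)[C@H:6](O)[O:4]N>>O=[C:8]=[CH:6]O.C[CH2:5][O:4]N`, the list of bonds that change, and the level and medium of the calculation. It had no geometry of the saddle point, no bond order and no energy. What the drawing shows is quickly told. In the reactant `C[CH2:5][C:8](=O)[C@H:6](O)[O:4]N` the ethyl carbon C5 is bonded to the carbonyl carbon C8, and C8 is bonded to C6, which bears a hydroxyl group and the oxygen O4 with its amino group. Between reactant and products C5-C8 breaks, C6-O4 breaks and C5-O4 forms. The products are the ketene `O=[C:8]=[CH:6]O` and the alkoxyamine `C[CH2:5][O:4]N`. The four reacting atoms C5, C8, C6 and O4 make up a ring of four at the saddle point.

From this the forecaster reasoned toward a barrier. It reasoned that a saturated primary carbon would have to shift from carbon to oxygen across a ring of four atoms. The forecaster argued that such an alkyl group has no lone pair and no pi system that could ease the shift. The forecaster judged the hydroxyketene to be a reactive product of high energy, and it thought that conjugation with the hydroxyl and carbonyl groups would help only somewhat. The barrier was therefore expected to lie in the range that the forecaster thought typical of thermal alkyl shifts through four-centre transition states.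

On the geometry, the forecaster expected C5-C8 to be stretched beyond its normal length, since it thought that the ethyl group would have to be detached in good part before bonding to O4. The forecaster reasoned that the loss of O4 should be what lets the ketene form, so that C6-O4 should be advanced to a like degree. With the two breaking bonds and the forming bond all pictured near the middle of their change, the transition state was expected to be central.

Now the geometry of the calculation. The saddle point shows 2.06 Å for C5-O4 and 2.30 Å for C5-C8 and 2.06 Å for C6-O4 at the transition state. For what comes next, bond orders are Wiberg bond orders in the IAO basis and charges are IAO charges, at B3LYP-D3(BJ)/def2-SVP on the data set's geometries. On how far the two breaking bonds have come: C5-C8 has made 66% of its change in bond order at the transition state, and C6-O4 has made 65% of its change in bond order. For the forming bond, C5-O4 has made 43% of its change in bond order. Over all three, on average the three forming and breaking bonds stand at 58% of their change in bond order.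

For the energies a convention is needed: what follows is electronic energy at B3LYP-D3/TZVP in the gas phase wherever nothing else is named, with each barrier counted from the reactant as the data set optimised it on its own. The saddle point and the energies, at B3LYP-D3/TZVP, come from the RGD1 data set, which assigned the saddle point to this reaction with a trained classifier and reports no path followed from it at a DFT level; ours, on the data set's geometries, are the bond orders and charges, at B3LYP-D3(BJ)/def2-SVP. The calculation gives a barrier of 115.8 kcal/mol in electronic energy at B3LYP-D3/TZVP in the gas phase (above the reactant as the data set optimised it on its own). For the two sides it gives a reaction energy of 50.0 kcal/mol in electronic energy at B3LYP-D3/TZVP in the gas phase (between the molecules of the two sides, each as the data set optimised it on its own). The way back has a 65.8 kcal/mol reverse barrier in electronic energy at B3LYP-D3/TZVP in the gas phase (above the separate products, each as the data set optimised it on its own).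

The verdicts can be taken item by item. On the bond from the ethyl carbon to the carbonyl carbon: the blind forecast of 2.15 Å for C5-C8 at the transition state was 0.15 Å too short, which counts as a hit. On the bond from C6 to the oxygen: the forecast of 2.02 Å for C6-O4 was 0.04 Å too short, which counts as a hit. On the position of the saddle point: the blind forecast that the transition state would be central holds: the transition state is central. On the height of the barrier: the blind forecast of 58.0 kcal/mol for the barrier in electronic energy at B3LYP-D3/TZVP in the gas phase (above the reactant as the data set optimised it on its own) was 57.8 kcal/mol too low.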